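`C[N:10]1[C:9](=[O:4])[C:1](=[O:7])[CH:6]=[C:8]1c1cccc(Cl)c1`

A methyl group sits on N10 and a meta-chlorophenyl group sits on C8 in the reaction as drawn, `C[N:10]1[C:9](=[O:4])[C:1](=[O:7])[CH:6]=[C:8]1c1cccc(Cl)c1>>C/[N:10]=[C:8](\c1cccc(Cl)c1)[CH:6]=[C:1]=[O:7].[C-:9]#[O+:4]`. The step drawn here, read from left to right, is a loss of carbon monoxide from a pyrrole-2,3-dione to an imidoylketene. The reactant is a five-membered ring of N10, C9, C1, C6 and C8. C9 carries O4 as a carbonyl oxygen and is bonded to N10 and C1. C1 carries O7 as a second carbonyl oxygen and is bonded to C6, which places two carbonyl carbons side by side in the ring. C6 bears one hydrogen and is joined to C8 by a double bond. Two bonds break, N10-C9 and C9-C1, and both belong to C9. Their breaking opens the ring between N10 and C1, with C9 as the one ring atom removed from it. C9 and O4 end up as carbon monoxide, drawn with a formal negative charge on C9 and a formal positive charge on O4, and C9-O4 rises to a triple bond. In the open-chain product, N10-C8 rises to a double bond, which makes N10 an imine nitrogen. C6-C8 drops to a single bond. C1-C6 rises to a double bond, and C1 is then the central carbon of the ketene, with double bonds to C6 and O7. Every structure stays as optimised in the gas phase; a solvent model changes the energy alone; all barriers rest on electronic energies from B3LYP-D3(BJ)/def2-SVP; barriers are heights above the reactant at its lowest located minimum. In a conductor-like polarizable continuum model of acetonitrile this step's barrier is 50.4 kcal/mol; in the SMD (solvation model based on density) continuum model of acetonitrile it is 52.1 kcal/mol; that makes a shift of +1.7 kcal/mol. Taking the 245 counted steps of the class together, the median shift of the barrier is +1.6 kcal/mol; eight of ten lie between +1.3 kcal/mol and +1.9 kcal/mol; this step, itself counted, lies within that span. When a further step of the class is taken up, add 1.6 kcal/mol to its barrier in the conductor-like model of acetonitrile to estimate the one in the SMD model of acetonitrile, in most cases within 0.3 kcal/mol (so far does the span reach from its median); no error of a continuum model is in that margin, only the spread of the shift. Worked through for this step, 50.4 kcal/mol plus 1.6 kcal/mol equals 52.0 kcal/mol, beside 52.1 kcal/mol computed in the SMD model of acetonitrile, a distance of 0.1 kcal/mol, inside the margin; the barrier in the conductor-like model of acetonitrile, left as it is, lies 1.7 kcal/mol from the value computed in the SMD model of acetonitrile.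

How often such an estimate holds was counted on some computed cases of the class; for further cases it may hold less often.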